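`FC(F)(F)[C:9]([CH:1]=[CH2:6])=[CH2:4].FC(F)[CH:2]=[O:7]`

Question: what does "the barrier" of this step mean, given that one saddle point can be quoted as several correct numbers?

Answer: the diene carries a trifluoromethyl group on the inner carbon C9, which is double-bonded to the methylene end C4. Its other double bond joins the inner carbon C1 to the methylene end C6. The aldehyde has a difluoromethyl group on its carbonyl carbon C2, which is double-bonded to O7 and carries one hydrogen. The reaction as drawn is `FC(F)(F)[C:9]([CH:1]=[CH2:6])=[CH2:4].FC(F)[CH:2]=[O:7]>>FC(F)[C@H:2]1[CH2:4][C:9](C(F)(F)F)=[CH:1][CH2:6][O:7]1`.

As drawn, from left to right, this step is a hetero-Diels-Alder reaction of a diene with a heterodienophile.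

Two bonds form, C4-C2 and C6-O7. C2-O7, C4-C9 and C1-C6 each drop to a single bond, and C9-C1 gains double-bond character. The product contains a six-membered ring of C2, C4, C9, C1, C6 and O7, with the trifluoromethyl group on C9 and the difluoromethyl group on C2. The saddle point between the two ends is the exo one, with difluoromethyl as the reference group, and its reacting atoms form a ring of six atoms.

How high does this saddle point stand above the starting molecules? How far does that number move when only the level of theory changes on the same geometries? And where does the step lead?

For the energies that come next, here the level is ωB97M-V/def2-TZVP//B3LYP-D3(BJ)/def2-SVP in the gas phase, energies are told in electronic energy and a barrier is measured from the separated molecules, save where something else is named. The calculation gives a barrier of 19.8 kcal/mol at ωB97M-V/def2-TZVP//B3LYP-D3(BJ)/def2-SVP in the gas phase, in electronic energy, above the separated molecules.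

Level after level on the same structures (the saddle point and the minima on both sides, from B3LYP-D3(BJ)/def2-SVP), the barrier in electronic energy above the separated molecules in the gas phase reads 12.5 kcal/mol at B3LYP-D3(BJ)/def2-SVP, 18.6 kcal/mol at B3LYP/6-31G(d), 19.5 kcal/mol at M06-2X/def2-TZVP, 10.8 kcal/mol at PBE0-D3(BJ)/def2-SVP and 19.8 kcal/mol at ωB97M-V/def2-TZVP.

Each entry can also be read as a shift. Taking the entries in turn, in electronic energy in the gas phase, the change from B3LYP-D3(BJ)/def2-SVP to B3LYP/6-31G(d)//B3LYP-D3(BJ)/def2-SVP raises the barrier, counted from the separated molecules, by 6.1 kcal/mol. Next, in electronic energy in the gas phase, the change from B3LYP-D3(BJ)/def2-SVP to M06-2X/def2-TZVP//B3LYP-D3(BJ)/def2-SVP raises the barrier, counted from the separated molecules, by 7.0 kcal/mol. For the remaining entry, in electronic energy in the gas phase, the change from B3LYP-D3(BJ)/def2-SVP to PBE0-D3(BJ)/def2-SVP//B3LYP-D3(BJ)/def2-SVP lowers the barrier, counted from the separated molecules, by 1.7 kcal/mol.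

That leaves the end of the path, the ring with its two new bonds.

The step has a -31.6 kcal/mol reaction energy at B3LYP-D3(BJ)/def2-SVP in the gas phase, in electronic energy, between the minima at the two ends of the path.

The calculation also finds a -33.0 kcal/mol reaction energy at ωB97M-V/def2-TZVP//B3LYP-D3(BJ)/def2-SVP in the gas phase, in electronic energy, between the minima at the two ends of the path.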